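I start from the bonds: in `c1ccc(/[CH:2]=[CH:3]\[CH2:7][N:9]=[N+:5]=[N-:6])cc1>>c1ccc([C@H:2]([N:6]=[N+:5]=[N-:9])[CH:3]=[CH2:7])cc1`, N6-C2 has to form and N9-C7 has to break. Those are the two bonds drawn as made and lost.

Now I read the reactant. C2 carries the phenyl ring and one hydrogen. C2 is double-bonded to C3. C3 is joined to C7, a methylene carbon. C7 holds the azide through N9. The azide runs N9, N5, N6, with the formal plus charge on N5 in the middle and the formal minus charge on N6 at the end. The atoms N6, N5, N9, C7, C3 and C2 make one chain, and the new bond joins its two ends.

Now the product. C2 still carries the phenyl ring, and it now holds the azide through N6. N9 has become the terminal atom of the azide. C7 is a terminal methylene carbon, double-bonded to C3. So the double bond has moved along the carbon chain: C3-C2 drops to a single bond and C7-C3 rises to a double bond. The azide is drawn with two double bonds on both sides, its ends swapped. C2 is a stereocentre in the product as drawn.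

The step drawn here, read from left to right, is a [3,3]-sigmatropic shift of an allylic azide (Winstein rearrangement).

I fix my terms now. What follows is electronic energy at B3LYP-D3(BJ)/def2-SVP in the gas phase wherever nothing else is named, with each barrier counted from the minimum at the reactant end of the path. By bond order is meant the Wiberg bond order in the IAO basis.

I take the path from the reactant end. The path has a single stage. I look at N6 and C2, then at N9 and C7. 23% into the stretch of the path in which the bonds change, the electronic energy at B3LYP-D3(BJ)/def2-SVP in the gas phase stands at 18.7 kcal/mol above the minimum at the reactant end of the path; N6-C2 is 2.46 Å long (bond order 0.11), N9-C7 is 1.78 Å long (0.68).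

Where does the transition state lie? The transition state comes at 51% of the stretch of the path in which the bonds change. How far have the two bonds come there, on average? The two forming and breaking bonds have made 51% of their change in bond order at the transition state, on average: by that measure (under 40% early, over 60% late) it is central; where it lies on the way, in per cent of the stretch, is another measure. The climb to the transition state comes out as a 25.6 kcal/mol barrier in electronic energy above the minimum at the reactant end of the path at B3LYP-D3(BJ)/def2-SVP in the gas phase. Beside it stands a 28.4 kcal/mol barrier in electronic energy above the minimum at the reactant end of the path at ωB97M-V/def2-TZVP//B3LYP-D3(BJ)/def2-SVP in the gas phase.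

Which of the two bonds stands further along at the transition state? At the transition state, N9-C7 is further along than N6-C2. Do N9-C7 and N6-C2 change together, or one after the other? Along the path N9-C7 changes before N6-C2.

Back to N6 and C2, and to N9 and C7. 100% into the stretch of the path in which the bonds change, the electronic energy at B3LYP-D3(BJ)/def2-SVP in the gas phase stands at 11.0 kcal/mol above the minimum at the reactant end of the path; N6-C2 is 1.55 Å long (bond order 0.86), N9-C7 is 2.73 Å long (0.03). At 100% of that stretch the path is not yet at its end: the energy there lies 7.9 kcal/mol above the minimum at the product end of the path. The calculation finds a reaction energy of 3.1 kcal/mol in electronic energy between the minima at the two ends of the path at B3LYP-D3(BJ)/def2-SVP in the gas phase.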